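`[Pd+:2]<-1(<-[P:6](C)(C)C)(<-[CH:4](=[CH2:5]1)C#N)([c:1]1cc(F)cc(c1)-c1ccc2N=C(OC(c2c1)(C)C)S)<-[P:3](C)(C)C`

Both sides of this step keep the fluorine and the second aryl ring on the ring of C1, the fused ring holding oxygen, nitrogen, a sulfanyl group and methyl groups, and the nitrile on C4. We put the step on the board: `[Pd+:2]<-1(<-[P:6](C)(C)C)(<-[CH:4](=[CH2:5]1)C#N)([c:1]1cc(F)cc(c1)-c1ccc2N=C(OC(c2c1)(C)C)S)<-[P:3](C)(C)C>>[Pd+:2]1<-2(<-[P:6](C)(C)C)(<-[c:1]3(cc(-c4cc5c(N=C(OC5(C)C)S)cc4)cc(F)[cH]32)[CH2:5][C@@H:4]1C#N)<-[P:3](C)(C)C`.

What happens here is the shift of an aryl carbon from cationic palladium to a bound alkene. On the left, C1 is bonded to Pd2 directly, and C4-C5 is the alkene, with the nitrile on C4 and C5 a methylene carbon. The ligands of Pd2 at the start include two trimethylphosphine ligands. OrbMol v2 (a neural network potential) supplied the energies and geometries. On the right, C5 is bonded to C1 and to C4, and C4 is bonded to Pd2, which closes a ring through the metal. As drawn, C1-C5 forms, Pd2-C5 breaks, Pd2-C1 loosens, Pd2-C4 turns from a dative into an ordinary single bond and C4-C5 drops from a double to a single bond. The whole is a cation with one charge, treated without a counterion.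

What does the drawing leave open? Which atom stands across Pd2 from each phosphorus, how does the alkene sit at the start, and where does the ring that moves come to rest? At the start C1 stands across Pd2 from P3, at the end C4 from P6, and no rearranged form was calculated. The alkene starts near the plane of the other ligands, so no turn from an upright form is in the barrier. The ring that moved stays on Pd2 at the end, side-on through C1 and its neighbour.

Now we walk through the three points, taking the carbon framework first. C1-C5 measures 2.07 Å in the transition state, against 2.63 Å in the first minimum and 1.52 Å in the second minimum. C4-C5 moves from 1.36 Å through 1.42 Å in the transition state to 1.53 Å. Then we look at the carbons on the metal. In the first minimum Pd2-C1 is 2.05 Å, at the saddle point 2.15 Å. Pd2-C5 is 2.43 Å in the first minimum, 2.34 Å in the transition state and 2.75 Å in the second minimum. Pd2-C4 runs from 2.14 Å at the saddle point to 2.08 Å in the second minimum. We finish the shapes with the phosphorus atoms. Pd2-P3 passes from 2.42 Å in the first minimum to 2.33 Å in the transition state and to 2.26 Å in the second minimum. Pd2-P6 is 2.34 Å in the transition state, against 2.30 Å in the first minimum and 2.39 Å in the second minimum. At the saddle point the angle P3-Pd2-P6 comes to 96°; it is 95° in the first minimum and 98° in the second minimum.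

OrbMol v2 was fitted to ωB97M-V/def2-TZVPD, and a small network taught at this level on similar steps corrected the electronic energies. How much does this walk cost us, and where does it end? Gas-phase electronic energy is meant, measured from the starting form, where nothing else is named. The step asks for a climb of 4.7 kcal/mol in electronic energy to the saddle point and a barrier that comes to 5.0 kcal/mol in free energy (298 K, one atmosphere, low modes after Grimme). The path began from one starting conformer. Counted from the start, the final form is 26.3 kcal/mol lower in electronic energy. In free energy at 298 K, the end minus the start is -25.3 kcal/mol. The correction enters the electronic energy only, and the thermal terms are the potential's own.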